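`[CH:6]#[N+:3][CH2-:5].C[C:9](C)=[CH:4]C#N`

Two bonds to make here, C6-C4 and C5-C9, and none to break: `[CH:6]#[N+:3][CH2-:5].C[C:9](C)=[CH:4]C#N>>C[C:9]1(C)[CH2:5][N:3]=[CH:6][C@@H:4]1C#N`. As drawn, from left to right, this step is a 1,3-dipolar cycloaddition of a nitrile ylide to an alkene. On the left stands the ylide `[CH:6]#[N+:3][CH2-:5]`: C6 carries one hydrogen and a triple bond to N3, which has the formal plus charge, and C5 is a methylene end with the formal minus charge. Its partner `C[C:9](C)=[CH:4]C#N` is an alkene with a double bond between C9 and C4; C9 carries two methyl groups, C4 one hydrogen and a cyano group. On the right stands one neutral molecule, `C[C:9]1(C)[CH2:5][N:3]=[CH:6][C@@H:4]1C#N`, with a five-membered ring of C9, C5, N3, C6 and C4. Both formal charges are gone on this side. C4-C9 drops to a single bond, and N3 and C6 now share a double bond. C4 is drawn with a defined configuration. All energies are electronic energies in the gas phase; the geometries come from B3LYP-D3(BJ)/def2-SVP and stay the same at both levels; by reaction energy is meant the difference between the separate, relaxed molecules of the two sides. From B3LYP-D3(BJ)/def2-SVP to ωB97M-V/def2-TZVP this step's reaction energy goes from -62.1 kcal/mol to -69.9 kcal/mol; that is a shift of -7.8 kcal/mol. Over 262 counted steps of this class, shifts run from -7.9 kcal/mol to -5.8 kcal/mol in eight cases of ten, with a median of -6.6 kcal/mol; among those counted, this step lies inside that span. Given a further step of the class, its reaction energy at B3LYP-D3(BJ)/def2-SVP less 6.6 kcal/mol stands for the one at ωB97M-V/def2-TZVP, with a margin of 1.3 kcal/mol (how far that span reaches from its median); the margin is on the shift between the two levels alone, not on how accurate either level is. Worked on this step, -62.1 kcal/mol less 6.6 kcal/mol makes -68.7 kcal/mol, where ωB97M-V/def2-TZVP gives -69.9 kcal/mol; the two values lie 1.2 kcal/mol apart, inside the margin.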